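`N#Cc1ccc([CH:8]=[CH2:3])cc1.FC(F)(F)[C:4](=[O:7])[O:9][OH:10]>>N#Cc1ccc([C@H:8]2[CH2:3][O:10]2)cc1.FC(F)(F)[C:4]([OH:7])=[O:9]`

`CC(=O)N(C)[CH:8]=[CH2:3].FC(F)(F)[C:4](=[O:7])[O:9][OH:10]>>CC(=O)N(C)[C@@H:8]1[CH2:3][O:10]1.FC(F)(F)[C:4]([OH:7])=[O:9]`

The two reactions shown share their class: either one, taken from left to right as drawn, is an epoxidation of an alkene by a peracid (the Prilezhaev reaction).

The single change between the two structures is the group on C8: a para-cyanated benzene ring in the 4-cyanophenyl member, an acetyl(methyl)amino group, attached through its nitrogen, in the acetyl(methyl)amino member. On the left-hand side of each reaction stand the alkene, whose double bond joins C8 to the methylene carbon C3, and the peracid, whose carbon C4 bears the trifluoromethyl group, a double bond to O7 and a single bond to O9, with O9 joined to O10 and O10 to H10. On the right-hand side stand the epoxide, closed on C3, C8 and O10, and trifluoroacetic acid. For both members the right-hand side has three bonds that the left-hand side lacks: C3-O10, C8-O10 and H10-O7. Two bonds are gone: O10-O9 and O10-H10. C3-C8 drops to a single bond, C4-O7 drops to a single bond, and O9-C4 rises to a double bond. On each side the changed group stands directly on C8, an atom whose bonds change: on an alkene carbon at the left, on a ring carbon of the epoxide at the right. The cyano group lies further off, across the benzene ring from C8, and the methyl and acetyl groups lie one atom off, on the nitrogen.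

A reaction energy is, for both members, the difference between the separate, relaxed molecules of the two sides, left-hand side subtracted from right-hand side; the four numbers rest on the structures optimised at B3LYP-D3(BJ)/def2-SVP; the four reaction energies are electronic energies, computed for the gas phase; lower means more negative or less positive, and a lower member is named only where the two differ by more than 1.0 kcal/mol.

At B3LYP-D3(BJ)/def2-SVP the 4-cyanophenyl member shows a reaction energy of -49.4 kcal/mol, the acetyl(methyl)amino member one of -46.5 kcal/mol; the difference comes to 2.9 kcal/mol, and the lower value belongs to the 4-cyanophenyl member.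

The reaction energies at ωB97M-V/def2-TZVP are -52.0 kcal/mol (the 4-cyanophenyl member) and -49.2 kcal/mol (the acetyl(methyl)amino member), so that the 4-cyanophenyl member lies 2.8 kcal/mol lower.

The difference, the acetyl(methyl)amino member's reaction energy less the 4-cyanophenyl member's, is what a formal exchange would cost or give: the acetyl(methyl)amino member's reaction forwards together with the 4-cyanophenyl member's backwards.

Between B3LYP-D3(BJ)/def2-SVP and ωB97M-V/def2-TZVP the shifts in reaction energy are -2.6 kcal/mol for the 4-cyanophenyl member, -2.7 kcal/mol for the acetyl(methyl)amino member: the difference goes from +2.9 kcal/mol to +2.8 kcal/mol, a change of 0.1 kcal/mol.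

The count for this class covers 570 pairs built from 412 reactions: by size, reaction energies shift by 1.8 kcal/mol in the median and differences change by 0.2 kcal/mol; eight in ten differences change by no more than 0.5 kcal/mol; ranking is possible at B3LYP-D3(BJ)/def2-SVP for 314 pairs: at ωB97M-V/def2-TZVP the ranking comes out the same in 289, opposite in none, too close to call in 25; this pair was itself counted.

For a pair of the class that was not counted, the difference at ωB97M-V/def2-TZVP can be put equal to the one at B3LYP-D3(BJ)/def2-SVP, a rule that is off by 0.5 kcal/mol or less eight times out of ten; the lower member stays the lower in 289 of 314 pairs that can be ranked; the 0.2 kcal/mol of a difference compares with 1.8 kcal/mol for a reaction energy on its own: at least double; what is measured is the change of level, not the error of either level.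

Carried over unchanged, this pair's difference would be off by 0.1 kcal/mol, within the 0.5 kcal/mol allowed; the 4-cyanophenyl member stays the lower member, at B3LYP-D3(BJ)/def2-SVP and at ωB97M-V/def2-TZVP.

How often such an estimate holds was counted on some computed cases of the class; for further cases it may hold less often.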